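`C=[C:7](C)[C:3](=O)C/[CH:8]=[CH:6]/N`

Student: How far does the barrier of this rearrangement depend on the level at which it is evaluated?

Tutor: Let us begin with the ring of atoms in which the bonds change. At the saddle point the reacting atoms C3, C7, C6 and C8 form a ring of four. To see where it comes from, read the reactant `C=[C:7](C)[C:3](=O)C/[CH:8]=[CH:6]/N`. C3 is the carbonyl carbon. On one side it carries C7, the substituted carbon of the isopropenyl group. On the other side a methylene group links it to C8, and C8 is doubly bonded to C6, which bears the amino group.

Now read the product `C=[C:7](C)[C@H:6](N)[C@H:8]1C[C:3]1=O`. C3-C7 breaks, so the isopropenyl group leaves the carbonyl carbon. C7-C6 forms, which places that group on the carbon with the amino group. C3-C8 forms, and with the methylene group between these two atoms a three-membered ring closes, with the carbonyl group kept on it. C6-C8 drops to a single bond. The whole change is `C=[C:7](C)[C:3](=O)C/[CH:8]=[CH:6]/N>>C=[C:7](C)[C@H:6](N)[C@H:8]1C[C:3]1=O`.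

Before any energy, the convention: the level is B3LYP-D3(BJ)/def2-SVP in the gas phase and the energies are given in electronic energy, unless something else is named; a barrier is counted from the minimum at the reactant end of the path. The saddle point and the minima on both sides were optimised at that level, and every other level is a single point on those geometries.

What is open, then? What does the dispersion term do to the barrier? What does the change to each of the two other levels do to it? How high does the barrier stand at each level?

The shifts come before the barriers. For the dispersion term, at B3LYP-D3(BJ)/def2-SVP, in electronic energy, the D3(BJ) dispersion term lowers the barrier, counted from the minimum at the reactant end of the path, by 2.3 kcal/mol. Next comes the change of level, where in electronic energy in the gas phase, the change from B3LYP-D3(BJ)/def2-SVP to M06-2X/def2-TZVP//B3LYP-D3(BJ)/def2-SVP raises the barrier, counted from the minimum at the reactant end of the path, by 2.0 kcal/mol. Then, in electronic energy in the gas phase, the change from B3LYP-D3(BJ)/def2-SVP to ωB97M-V/def2-TZVP//B3LYP-D3(BJ)/def2-SVP raises the barrier, counted from the minimum at the reactant end of the path, by 3.2 kcal/mol.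

With the shifts told, we turn to the barriers themselves, in the same order of levels: the barrier in electronic energy above the minimum at the reactant end of the path in the gas phase, always with the saddle point and the minima on both sides as optimised at B3LYP-D3(BJ)/def2-SVP, comes to 81.9 kcal/mol at B3LYP-D3(BJ)/def2-SVP, 84.2 kcal/mol at B3LYP/def2-SVP, 83.9 kcal/mol at M06-2X/def2-TZVP and 85.2 kcal/mol at ωB97M-V/def2-TZVP.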